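The reactant `C/[C:8](=[N:2]/[NH:9]N)[NH2:4]` is built around the carbon C8, which bears a methyl group, the amino nitrogen N4 and, through a double bond, the nitrogen N2. N2 is joined to N9, and N9 carries the hydrogen H9 and a terminal amino group. N4 carries two hydrogens, one of which is H4. H9 and H4 thus sit at the two ends of the chain N9, N2, C8, N4. The products are `[H]/[N:4]=[C:8](C)/[N:2]=[N:9]/N` and `[H][H]`. Reading one side against the other gives the list of changes. N9-H9 breaks and N4-H4 breaks, and H9-H4 forms as the bond of the departing dihydrogen. Along the chain the double bonds move by one position. C8-N4 rises to a double bond, C8-N2 drops to a single bond, and N9-N2 rises to a double bond. The methyl group and the terminal amino group keep their bonds throughout. At the saddle point the reacting atoms H9, N9, N2, C8, N4 and H4 form a ring of six atoms.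

The saddle point and the minima on both sides of it were optimised at B3LYP-D3(BJ)/def2-SVP in the gas phase, and the other levels are single points on those geometries. How high is the barrier of this elimination, and how does the number respond when the level is exchanged? On the convention of the energies, what follows is electronic energy at B3LYP-D3(BJ)/def2-SVP in the gas phase wherever nothing else is named, with each barrier counted from the minimum at the reactant end of the path.

The shifts come before the barriers themselves, one level after another. According to the calculation, set against B3LYP-D3(BJ)/def2-SVP, B3LYP/def2-SVP//B3LYP-D3(BJ)/def2-SVP moves the barrier, counted from the minimum at the reactant end of the path, by 0.9 kcal/mol, which counts as about the same, both in electronic energy in the gas phase. For the next level the calculation shows that, set against B3LYP-D3(BJ)/def2-SVP, M06-2X/def2-TZVP//B3LYP-D3(BJ)/def2-SVP raises the barrier, counted from the minimum at the reactant end of the path, by 12.3 kcal/mol, both in electronic energy in the gas phase. For the remaining level it shows that, set against B3LYP-D3(BJ)/def2-SVP, ωB97M-V/def2-TZVP//B3LYP-D3(BJ)/def2-SVP raises the barrier, counted from the minimum at the reactant end of the path, by 10.9 kcal/mol, both in electronic energy in the gas phase.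

The barriers follow in the same order of levels. The calculation gives that, on the geometries optimised at B3LYP-D3(BJ)/def2-SVP, the saddle point's and those of the minima on both sides, the barrier in electronic energy above the minimum at the reactant end of the path in the gas phase comes to 49.3 kcal/mol at B3LYP-D3(BJ)/def2-SVP, 50.3 kcal/mol at B3LYP/def2-SVP, 61.6 kcal/mol at M06-2X/def2-TZVP and 60.2 kcal/mol at ωB97M-V/def2-TZVP.

The reaction energies belong to the same geometries and are taken in the same order. What does the step cost between its two end minima? At the geometry's own level the calculation gives a 20.7 kcal/mol reaction energy in electronic energy between the minima at the two ends of the path at B3LYP-D3(BJ)/def2-SVP in the gas phase. The next result is a 20.1 kcal/mol reaction energy in electronic energy between the minima at the two ends of the path at B3LYP/def2-SVP//B3LYP-D3(BJ)/def2-SVP in the gas phase. Then comes a 25.4 kcal/mol reaction energy in electronic energy between the minima at the two ends of the path at M06-2X/def2-TZVP//B3LYP-D3(BJ)/def2-SVP in the gas phase. The series closes with a 24.4 kcal/mol reaction energy in electronic energy between the minima at the two ends of the path at ωB97M-V/def2-TZVP//B3LYP-D3(BJ)/def2-SVP in the gas phase.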